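On seeing `N[C:1]1=[N:3]C[CH2:6][C:2](=O)C1` set beside `N[C:1]1([N:3]2C[CH2:6]2)C[C:2]1=O`, the forecaster thought of one six-membered ring giving way to two three-membered rings. The forecaster reasoned that the product should therefore lie high above the reactant in energy. It reasoned that the amidine unit would give up its stabilisation when C1 becomes a saturated carbon. The forecaster judged that the methylene C6 carries nothing to help it, so that its bond to the carbonyl carbon would be costly to cleave. With three bonds changing at once and nothing to steady the developing charges, the transition state was expected to look like the product, and the barrier was expected to be beyond thermal reach. The forecaster pictured both new bonds as already drawn in at the saddle point. The carbon-carbon contact was expected to be slightly the tighter of the two.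

The drawn structures give the bookkeeping, written with labels as `N[C:1]1=[N:3]C[CH2:6][C:2](=O)C1>>N[C:1]1([N:3]2C[CH2:6]2)C[C:2]1=O`. In the reactant, C1 carries an amino group and a double bond to N3, and C6 is a ring methylene bonded to the carbonyl carbon C2. In the product, C2-C1 forms and closes a three-membered ring that holds the carbonyl group. C6-N3 forms and closes a second three-membered ring on the nitrogen atom. C6-C2 breaks. C1-N3 drops to a single bond. The four reacting atoms C1, C2, C6 and N3 make up a ring of four atoms at the transition state.

The geometry of the saddle point comes next. The calculation gives 1.62 Å for C2-C1 and 1.99 Å for C6-N3 and 2.32 Å for C6-C2 at the transition state. A word on the electronic measures is needed at this point: the bond orders are of Wiberg's kind, in the IAO basis and the charges are IAO charges, at B3LYP-D3(BJ)/def2-SVP on the data set's geometries. By these measures the calculation finds C2-C1 with a bond order of 0.63 at the transition state, C6-N3 with a bond order of 0.45 and C6-C2 with a bond order of 0.30. The former double bond appears as C1-N3 with a bond order of 1.17. On how far each has come: C2-C1 has made 66% of its change in bond order, and C6-C2 has made 69% of its change in bond order. For the carbon-nitrogen bond, C6-N3 has made 45% of its change in bond order. Over the set, the three forming and breaking bonds have made 60% of their change in bond order on average. The charges that the calculation gives show C2 with a charge of 0.38 e and C6 with a charge of -0.34 e.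

The remaining question is how high the saddle point stands. On the convention for energies: unless something else is named, an energy here is an electronic energy at B3LYP-D3/TZVP in the gas phase, and a barrier is counted from the reactant as the data set optimised it on its own. The energies are the RGD1 data set's own, at B3LYP-D3/TZVP; the set assigned the saddle point to this reaction with a trained classifier and reports no path followed from it at a DFT level; bond orders and charges are ours, at B3LYP-D3(BJ)/def2-SVP on the data set's geometries. The calculation gives a barrier of 129.7 kcal/mol in electronic energy at B3LYP-D3/TZVP in the gas phase (above the reactant as the data set optimised it on its own). For the balance between the two sides it gives a reaction energy of 74.8 kcal/mol in electronic energy at B3LYP-D3/TZVP in the gas phase (between the molecules of the two sides, each as the data set optimised it on its own). The back reaction has a 54.9 kcal/mol reverse barrier in electronic energy at B3LYP-D3/TZVP in the gas phase (above the product as the data set optimised it on its own).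

The guesses can now be taken one by one. On the height of the saddle point: the blind forecast of 78.0 kcal/mol for the barrier in electronic energy at B3LYP-D3/TZVP in the gas phase (above the reactant as the data set optimised it on its own) came out 51.7 kcal/mol too low. On the carbon-carbon distance: the blind forecast of 1.95 Å for C2-C1 at the transition state came out 0.33 Å too long. On the carbon-nitrogen distance: the forecast of 2.00 Å for C6-N3 came out 0.01 Å too long, which counts as a hit. On the position of the saddle point between the two sides: the blind forecast that the transition state would be late holds: the transition state is late.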